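Student: I keep meeting several numbers for one barrier, so which one is "the barrier" of this step?

Tutor: Begin with the bonds that have to change in `C[CH2:9][OH:7].COC(OC)[CH:5]=[O:6]>>C[CH:9]=[O:7].COC(OC)[CH2:5][OH:6]`: H9-C9 and O7-H7 break, H9-C5 and H7-O6 form. Read the drawing atom by atom. C9 carries O7, O7 carries H7, and C9 also carries H9. On the other molecule C5 is the carbonyl carbon, double-bonded to O6, and its neighbouring carbon bears two methoxy groups. H9 travels from C9 to C5, and H7 travels from O7 to O6. C9-O7 rises to a double bond, and C5-O6 drops to a single bond.

The step drawn here, read from left to right, is an uncatalysed transfer of two hydrogens from an alcohol to a carbonyl group.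

All of this passes through one saddle point. From which starting point is its height counted? At which level of theory? In which medium? Each of those questions needs an answer before a number means anything.

Here is the convention we will use. Unless something else is named, an energy here is an electronic energy at ωB97M-V/def2-TZVP on geometries from B3LYP-D3(BJ)/def2-SVP in the gas phase and a barrier is counted from the separated molecules. The calculation gives a barrier of 24.6 kcal/mol at ωB97M-V/def2-TZVP//B3LYP-D3(BJ)/def2-SVP in the gas phase, in electronic energy, above the separated molecules.

Now the starting point. From where else can the count begin? The same saddle point also has a barrier of 31.8 kcal/mol at ωB97M-V/def2-TZVP//B3LYP-D3(BJ)/def2-SVP in the gas phase, in electronic energy, above the complex of the two partners. How far apart do the two zeros lie at the level of the geometries? Counted from the complex of the two partners the barrier in electronic energy at B3LYP-D3(BJ)/def2-SVP in the gas phase is 11.5 kcal/mol higher than counted from the separated molecules. The depth of the complex is no sharp number here: in a double-zeta basis close partners borrow each other's basis functions, and that lowers both the complex and the transition state by a few kcal/mol against the separated molecules.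

Next comes the level of theory. Keep every structure as it is, change the method that assigns the energies, and ask what becomes of the number. Side by side, on the geometries optimised at B3LYP-D3(BJ)/def2-SVP, the saddle point's and those of the minima on both sides, the barrier in electronic energy above the separated molecules in the gas phase comes to 15.4 kcal/mol at B3LYP-D3(BJ)/def2-SVP, 19.2 kcal/mol at B3LYP-D3(BJ)/6-31G(d), 12.8 kcal/mol at PBE0-D3(BJ)/def2-SVP, 23.7 kcal/mol at ωB97X-D/def2-TZVP and 24.6 kcal/mol at ωB97M-V/def2-TZVP. Now look at the shifts one at a time, each against the level of the geometries. In electronic energy in the gas phase, the change from B3LYP-D3(BJ)/def2-SVP to B3LYP-D3(BJ)/6-31G(d)//B3LYP-D3(BJ)/def2-SVP raises the barrier, counted from the separated molecules, by 3.8 kcal/mol. Then in electronic energy in the gas phase, the change from B3LYP-D3(BJ)/def2-SVP to PBE0-D3(BJ)/def2-SVP//B3LYP-D3(BJ)/def2-SVP lowers the barrier, counted from the separated molecules, by 2.6 kcal/mol. And in electronic energy in the gas phase, the change from B3LYP-D3(BJ)/def2-SVP to ωB97X-D/def2-TZVP//B3LYP-D3(BJ)/def2-SVP raises the barrier, counted from the separated molecules, by 8.3 kcal/mol.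

What happens once a surrounding medium enters the calculation? Two solvents appear here, each in two continuum models. The barrier, counted from the separated molecules, rises by 2.1 kcal/mol on the way from the gas phase into a conductor-like polarizable continuum model of acetonitrile, at B3LYP-D3(BJ)/def2-SVP, in electronic energy. With the second model of that solvent, the barrier, counted from the separated molecules, rises by 1.2 kcal/mol on the way from the gas phase into the SMD (solvation model based on density) continuum model of acetonitrile, at B3LYP-D3(BJ)/def2-SVP, in electronic energy. The other solvent comes next, and the barrier, counted from the separated molecules, rises by 1.2 kcal/mol on the way from the gas phase into a conductor-like polarizable continuum model of toluene, at B3LYP-D3(BJ)/def2-SVP, in electronic energy. In its second model, the barrier, counted from the separated molecules, moves by 0.6 kcal/mol on the way from the gas phase into the SMD (solvation model based on density) continuum model of toluene, at B3LYP-D3(BJ)/def2-SVP, in electronic energy: the two values count as about the same.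

Where does the step lead, once it is past the saddle point? The step ends with a reaction energy of -3.9 kcal/mol at B3LYP-D3(BJ)/def2-SVP in the gas phase, in electronic energy, between the minima at the two ends of the path. It also has a reaction energy of -3.8 kcal/mol at ωB97M-V/def2-TZVP//B3LYP-D3(BJ)/def2-SVP in the gas phase, in electronic energy, between the minima at the two ends of the path.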